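Which groups sit on or next to the reacting atoms in `FC(F)(F)Oc1ccc([C:6]#[N+:5][S-:3])cc1.N#C[C:2]#[C:1]C#N>>N#C[c:2]1[c:6](-c2ccc(OC(F)(F)F)cc2)[n:5][s:3][c:1]1C#N`?

As drawn, from left to right, this step is a 1,3-dipolar cycloaddition of a nitrile sulfide to an alkyne.

What does the nitrile sulfide carry? C6 bears a benzene ring, and that ring holds an oxygen at the para position, with a trifluoromethyl group on the oxygen. C6 is joined to N5 by a triple bond, and N5 is joined to S3. As drawn, N5 has a formal positive charge and S3 a formal negative charge. Neither N5 nor S3 bears a substituent.

What does the alkyne carry? C2 and C1 are joined by a triple bond, and each bears a cyano group. Neither has a hydrogen. The two ends of this molecule are alike as drawn, so exchanging them gives the same product.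

Which atoms become bonded? C6 meets C2, and S3 meets C1. Two bonds form: C6-C2 and S3-C1. None breaks, and the nitrogen-sulfur bond stays in place. C6-N5 is drawn as a triple bond on the left and as a bond of the new ring on the right. C2-C1 is drawn in the same way.

What is new in the product? It holds a five-membered ring of three carbons, one nitrogen and one sulfur. In that ring C6 bears the aryl group, C2 and C1 each bear a cyano group, and the formal charges on N5 and S3 are gone.

Electronic energies in the gas phase, barriers from the complex of the two partners; both levels on geometries from B3LYP-D3(BJ)/def2-SVP. From the separated molecules this step's barrier at B3LYP-D3(BJ)/def2-SVP reads 1.6 kcal/mol; they first bind to a complex 7.7 kcal/mol below them, and from that complex the barriers here are counted. One caution: in a basis of this size each partner borrows the other's basis functions once the two are close, which lowers the complex and the transition state by a few kcal/mol against the separated molecules (basis-set superposition).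

This step's barrier is 9.3 kcal/mol at B3LYP-D3(BJ)/def2-SVP and 8.8 kcal/mol at B3LYP-D3(BJ)/def2-TZVP: it moves by -0.5 kcal/mol. For that change the class's median is +0.5 kcal/mol over 363 steps computed alike; eight of ten lie between -0.4 kcal/mol and +1.0 kcal/mol; this step lies under the lower end of that span. The class's median move, +0.5 kcal/mol, is small: what counts on a next step of this class computed alike is the allowance: the barrier at B3LYP-D3(BJ)/def2-SVP with the median added came within 0.9 kcal/mol of the barrier at B3LYP-D3(BJ)/def2-TZVP in eight of ten or more of these steps. On this step itself 9.3 kcal/mol with the median added gives 9.8 kcal/mol, 1.0 kcal/mol from the 8.8 kcal/mol at B3LYP-D3(BJ)/def2-TZVP: outside that allowance; with nothing added the two barriers lie 0.5 kcal/mol apart; this step is one of the 363 steps counted.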